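`C[C@H:7]([C:8](C1CC1)=[O:2])[Si:6](C)(C)C`

The bonds to make and break both sit at silicon, Si6-O2 and Si6-C7, in the reaction as drawn: `C[C@H:7]([C:8](C1CC1)=[O:2])[Si:6](C)(C)C>>C/[CH:7]=[C:8](/C1CC1)[O:2][Si:6](C)(C)C`. As drawn, from left to right, this step is a 1,3-shift of a silyl group from carbon to oxygen.

The reactant `C[C@H:7]([C:8](=[O:2])C1CC1)[Si:6](C)(C)C` is a ketone with a trimethylsilyl group on the carbon next to the carbonyl. C8 is the carbonyl carbon: it carries O2 by a double bond, a cyclopropyl ring, and C7. C7 is a stereocentre as drawn, and it bears a methyl group, one hydrogen, C8 and Si6. Si6 has four bonds to carbon, three to its methyl groups and one to C7. O2 has one neighbour, C8. The chain that matters runs Si6, C7, C8, O2, with silicon and oxygen at its two ends. Neither side of the reaction carries a formal charge, and the two structures are isomers. The methyl group on C7, the three methyl groups on silicon and the cyclopropyl ring all keep their bonds as drawn.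

Si6-C7 breaks and Si6-O2 forms, so the trimethylsilyl group ends up on the oxygen. C8-O2 drops to a single bond, and C7-C8 rises to a double bond. The product `C/[CH:7]=[C:8](\[O:2][Si:6](C)(C)C)C1CC1` is a silyl enol ether. C7 now bears its methyl group and its hydrogen on a double-bond carbon, and its stereocentre is gone. C8 bears O2 and the cyclopropyl ring, and the drawn double bond has the methyl group on the same side as O2.

The geometries come from B3LYP-D3(BJ)/def2-SVP; the barriers, electronic energies in the gas phase, count from the reactant at its lowest located minimum. The barrier of this step: 37.4 kcal/mol at B3LYP-D3(BJ)/def2-SVP; 35.9 kcal/mol at B3LYP-D3(BJ)/def2-TZVP; the move, -1.5 kcal/mol. Over 83 steps of the class, computed alike, that change has a median of -1.6 kcal/mol; its middle eight tenths run from -2.1 kcal/mol to -1.2 kcal/mol: this step lies inside that span. In eight of ten or more of these steps the class's median, added to the barrier at B3LYP-D3(BJ)/def2-SVP, gave the barrier at B3LYP-D3(BJ)/def2-TZVP to within 0.5 kcal/mol: on a next step of the class computed alike allow for that much. For this step too the sum came within the allowance: 35.8 kcal/mol, 0.1 kcal/mol from its barrier at B3LYP-D3(BJ)/def2-TZVP; without the median added the miss is 1.5 kcal/mol; this step is itself among the 83 steps counted.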